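Read the drawing from the groups inward: in `CC(C)(C)[C:7]1=[CH:3][O:2][C:6]1(C)C>>CC(C)(C)[C:7]([CH:3]=[O:2])=[C:6](C)C`, a tert-butyl group sits on C7, two methyl groups sit on C6, and a single hydrogen sits on C3. The step drawn here, read from left to right, is a four-electron ring opening of a 2H-oxete. The starting material is a four-membered ring of one oxygen and three carbons, with one carbon-carbon double bond inside the ring. In that ring, C7 and C3 share the double bond, O2 stands between C3 and C6, and C6 is tied back to C7 by a single bond. The product is an open-chain aldehyde with a carbon-carbon double bond right next to its carbonyl group: C3 is the aldehyde carbon, and C7 links it to the alkene. Neither alkene carbon, C6 nor C7, carries a hydrogen in the product. O2-C6 breaks, and the ring opens with it. No new bond appears between atoms that were unconnected in the starting material. O2-C3 rises to a double bond, and C7-C6 rises to a double bond. C3-C7 drops to a single bond. In the starting material O2 has two carbon neighbours, C3 and C6; in the product it has C3 alone. A reaction energy is the difference between the reactant and the product, each at its lowest located minimum; both levels are run on one set of geometries, from B3LYP-D3(BJ)/def2-SVP; electronic energies in the gas phase are used throughout. This step's reaction energy is -13.3 kcal/mol at B3LYP-D3(BJ)/def2-SVP and -9.1 kcal/mol at ωB97M-V/def2-TZVP, a shift of +4.2 kcal/mol. For this class (319 counted steps), the shift has a median of +4.3 kcal/mol, eight of ten from +2.6 kcal/mol to +5.8 kcal/mol; this step, one of those counted, lies inside that span. For a further step in this class, the estimate of the reaction energy at ωB97M-V/def2-TZVP is the value at B3LYP-D3(BJ)/def2-SVP plus 4.3 kcal/mol, usually to within 1.7 kcal/mol (how far that span reaches from its median); such a margin covers the move from one level to the other and says nothing of the error left at the second. This step by the rule: -13.3 kcal/mol plus 4.3 kcal/mol comes to -9.0 kcal/mol, where ωB97M-V/def2-TZVP gives -9.1 kcal/mol; the two values lie 0.1 kcal/mol apart, inside the margin.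

How often such an estimate holds was counted on some computed cases of the class; for further cases it may hold less often.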